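Look first at what sits on the reacting atoms in the step as drawn: `COC(=O)[C@:9]12[C@H](SC)C[C@H:7]([CH:8]=[N:6]1)[N:3]=[N:2]2>>COC(=O)[C:9]1=[N:6][CH:8]=[CH:7]C[C@H]1SC.[N:3]#[N:2]`. C9 carries the ester group. It is also bonded to N2, to N6 and to the ring carbon that bears the methylthio group. C7 carries one hydrogen and is bonded to N3, to C8 and to a methylene group. N2 and N3 are joined by a double bond, and so are C8 and N6.

As drawn, from left to right, this step is a retro-Diels-Alder loss of dinitrogen from the bicyclic adduct of an azine and an alkene.

Which bonds have to change? Two bonds break, C9-N2 and N3-C7, and N2 and N3 leave as dinitrogen. N2-N3 rises to a triple bond, and in the ring that stays behind, C9-N6 rises to a double bond, C7-C8 rises to a double bond and C8-N6 drops to a single bond.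

What should you expect from these structures? The forecaster reasoned that the release of dinitrogen would make the step strongly downhill, so the transition state should be early and resemble the reactant. The forecaster reasoned that the ester group and N6 could delocalize the deficiency developing at C9 (mistakenly for the ester, which is an electron acceptor, not a donor), so C9-N2 should run ahead of N3-C7. The forecaster pictured N3-C7 following in the same smooth descent, so the path should run in one stage, with one transition state and no intermediate. The forecaster judged the barrier by weighing that driving force against a carbon-nitrogen bond breaking at a bridgehead.

Now walk along the path with me. The level is B3LYP-D3(BJ)/def2-SVP in the gas phase, the energies are given in electronic energy and a barrier is counted from the minimum at the reactant end of the path, unless something else is named. Bond orders are Wiberg bond orders in the IAO basis and charges are IAO charges.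

Look at C9-N2 and N3-C7: once 3% of the stretch of the path in which the bonds change lies behind, the electronic energy at B3LYP-D3(BJ)/def2-SVP in the gas phase has come to 1.4 kcal/mol above the minimum at the reactant end of the path; C9-N2 measures 1.63 Å (bond order 0.81), N3-C7 measures 1.54 Å (0.89).

Where does the transition state lie? The transition state lies at 24% of the stretch of the path in which the bonds change.

How far have the two breaking bonds gone there? The blind forecast that the transition state would be early holds: the two breaking bonds have made 35% of their change in bond order at the transition state, on average: by that measure (under 40% early, over 60% late) it is early; where it lies on the way, in per cent of the stretch, is another measure.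

How high is the climb? In the calculation you get a 9.0 kcal/mol barrier at ωB97M-V/def2-TZVP//B3LYP-D3(BJ)/def2-SVP in the gas phase, in electronic energy, above the minimum at the reactant end of the path. The path's own figure is a 4.7 kcal/mol barrier at B3LYP-D3(BJ)/def2-SVP in the gas phase, in electronic energy, above the minimum at the reactant end of the path. The blind forecast of 22.0 kcal/mol for the barrier in electronic energy above the minimum at the reactant end of the path at B3LYP-D3(BJ)/def2-SVP in the gas phase came out 17.3 kcal/mol too high.

Do C9-N2 and N3-C7 change one after the other? C9-N2 reaches half of its change at 31% of the stretch of the path in which the bonds change; N3-C7 reaches half of its change at 38% of that stretch. The blind forecast that C9-N2 would change before N3-C7 along the path has these numbers leaning its way: they put C9-N2 ahead, though not by enough on every measure for a firm call.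

As for the shape of the whole change, the forecast that the path would run in one stage holds: along the path the bonds change in one stage.

Look again at C9-N2 and N3-C7: once 96% of the stretch of the path in which the bonds change lies behind, the electronic energy at B3LYP-D3(BJ)/def2-SVP in the gas phase has come to 26.2 kcal/mol below the minimum at the reactant end of the path; C9-N2 measures 2.45 Å (bond order 0.05), N3-C7 measures 2.50 Å (0.05).

The path goes on beyond the point at 96% of that stretch: the energy there is still 13.1 kcal/mol above the minimum at the product end of the path. For the step as a whole the calculation gives a -39.3 kcal/mol reaction energy at B3LYP-D3(BJ)/def2-SVP in the gas phase, in electronic energy, between the minima at the two ends of the path.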